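Student: My notes quote several barriers for one saddle point, so which number is "the barrier" of this step?

Tutor: Start with the drawing: `CCC(=O)[N-:3][N+:7](C)=[CH2:4].C[CH:5]=[CH2:6]>>CCC(=O)[N:3]1[N:7](C)[CH2:4][C@@H:5](C)[CH2:6]1`. N3 carries the propanoyl group and a formal negative charge. N7 carries a methyl group and a formal positive charge, and C4 is the methylene end double-bonded to N7. On the alkene, C5 bears the methyl group and C6 is the bare methylene end. Two bonds form, C4-C5 and N3-C6. C4-N7 drops to a single bond, and C5-C6 drops to a single bond. As drawn, from left to right, this step is a 1,3-dipolar cycloaddition of an azomethine imine to an alkene. The transition state in the calculation has the endo shape.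

What is open? How high does the saddle point stand, how does that height move from one kind of energy to the next, and from where is it counted?

What follows is electronic energy at ωB97M-V/def2-TZVP on geometries from B3LYP-D3(BJ)/def2-SVP in the gas phase, with each barrier counted from the separated molecules, wherever nothing else is named. On that convention the step has a 14.4 kcal/mol barrier at ωB97M-V/def2-TZVP//B3LYP-D3(BJ)/def2-SVP in the gas phase, in electronic energy, above the separated molecules. With zero-point energy the saddle point stands at a 16.2 kcal/mol barrier at ωB97M-V/def2-TZVP//B3LYP-D3(BJ)/def2-SVP in the gas phase, in electronic energy with zero-point energy, above the separated molecules. Enthalpy comes next, with a 15.5 kcal/mol barrier at ωB97M-V/def2-TZVP//B3LYP-D3(BJ)/def2-SVP in the gas phase, in enthalpy, above the separated molecules. The calculation then brings a 28.8 kcal/mol barrier at ωB97M-V/def2-TZVP//B3LYP-D3(BJ)/def2-SVP in the gas phase, in free energy (harmonic, 1 atm), above the separated molecules.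

The treatment of low modes after Grimme places each vibration's entropy between that of a harmonic oscillator and that of a free rotor, the softer the vibration the closer to the rotor, while zero-point energy and enthalpy stay harmonic. That treatment gives a 29.1 kcal/mol barrier at ωB97M-V/def2-TZVP//B3LYP-D3(BJ)/def2-SVP in the gas phase, in free energy (low modes after Grimme, 1 atm), above the separated molecules. A change of standard state leads to a 26.9 kcal/mol barrier at ωB97M-V/def2-TZVP//B3LYP-D3(BJ)/def2-SVP in the gas phase, in free energy (harmonic, 1 M), above the separated molecules, and with the low-mode treatment to a 27.2 kcal/mol barrier at ωB97M-V/def2-TZVP//B3LYP-D3(BJ)/def2-SVP in the gas phase, in free energy (low modes after Grimme, 1 M), above the separated molecules.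

Now the starting point. The two partners also form a complex, a minimum of its own at the reactant end of the path. The same saddle point then carries a 14.4 kcal/mol barrier at ωB97M-V/def2-TZVP//B3LYP-D3(BJ)/def2-SVP in the gas phase, in electronic energy, above the complex of the two partners. Beside it stands an 18.3 kcal/mol barrier at ωB97M-V/def2-TZVP//B3LYP-D3(BJ)/def2-SVP in the gas phase, in free energy (harmonic, 1 atm), above the complex of the two partners.

How far apart do the two zeros lie? As for that distance, counted from the complex of the two partners the barrier in electronic energy at B3LYP-D3(BJ)/def2-SVP in the gas phase is 1.4 kcal/mol higher than counted from the separated molecules. One caution: in a basis of this size each partner borrows the other's basis functions once the two are close, which lowers the complex and the transition state by a few kcal/mol against the separated molecules (basis-set superposition).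

Finally, where does the step lead? The step has a reaction energy of -42.1 kcal/mol at ωB97M-V/def2-TZVP//B3LYP-D3(BJ)/def2-SVP in the gas phase, in electronic energy, between the minima at the two ends of the path. The same step shows a reaction energy of -38.7 kcal/mol at B3LYP-D3(BJ)/def2-SVP in the gas phase, in electronic energy, between the minima at the two ends of the path.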